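A methyl group, a methylene end and a chlorophenyl ring sit at the reacting atoms of `C[C:9]#[N+:7][CH2-:6].Clc1cccc([C:5]#[N:3])c1>>C[C:9]1=[N:7][CH2:6][N:3]=[C:5]1c1cccc(Cl)c1`. The step drawn here, read from left to right, is a 1,3-dipolar cycloaddition of a nitrile ylide to a nitrile.

What are the two molecules on the left? In the nitrile ylide, N7 stands between C9 and C6 and bears a formal positive charge. C9 carries the methyl group and is joined to N7 by a triple bond. C6 is the methylene end, with two hydrogens and a formal negative charge. In the nitrile, C5 is attached to the phenyl ring and joined by a triple bond to N3, a terminal nitrogen with no further substituent. The chlorine stands meta to the cyano group.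

What stands on the right? The product is one neutral molecule, with a five-membered ring of three carbons and two nitrogens.

Which bonds are new, and which are gone? C9-C5 forms, and C6-N3 forms. Neither reactant loses a bond outright. C5-N3 is drawn triple in the nitrile and double in the product. The triple bond of the ylide is also drawn double there, and both formal charges are gone. C6 is now a ring methylene between the two nitrogens, while the ring carbons C9 and C5 bear the methyl group and the chlorophenyl ring.

A reaction energy is the difference between the separate, relaxed molecules of the two sides; both levels are run on one set of geometries, from B3LYP-D3(BJ)/def2-SVP; the comparison is of electronic energies in the gas phase. The reaction energy of this step is -62.4 kcal/mol at M06-2X/def2-TZVP, -66.3 kcal/mol at ωB97M-V/def2-TZVP: a shift of -3.9 kcal/mol. Among the 39 steps counted for this class, the shift has a median of -3.8 kcal/mol, eight of ten from -4.1 kcal/mol to -3.3 kcal/mol; this step is among those counted and lies inside that span. As to a further step of the class, take 3.8 kcal/mol off its reaction energy at M06-2X/def2-TZVP to estimate the one at ωB97M-V/def2-TZVP, give or take 0.5 kcal/mol, as far as that span reaches from the median; that margin is on the change of level alone. On this step: -62.4 kcal/mol less 3.8 kcal/mol gives -66.2 kcal/mol; at ωB97M-V/def2-TZVP the calculation gives -66.3 kcal/mol, a gap of 0.1 kcal/mol, inside the margin.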